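`COC[N+:9]([BH-:1](C)C)=[C:7](C)C>>COC[N:9]([B:1](C)C)[CH:7](C)C` and `CC[N+:9]([BH-:1](C)C)=[C:7](C)C>>CC[N:9]([B:1](C)C)[CH:7](C)C`.

The two reactions shown share their class: either one, taken from left to right as drawn, is a hydride shift from boron to carbon in the Lewis adduct of a borane and an imine.

In both reactions the left-hand side has the same frame: B1 carries two methyl groups and H1 and is bonded to N9, and N9 is joined by a double bond to C7, which carries two methyl groups. There N9 bears a formal positive charge and B1 a formal negative charge. The right-hand side of both reactions is an uncharged molecule in which B1 has two methyl groups and N9 as its three neighbours, while C7 has two methyl groups, the former H1 and N9 as its four. The right-hand side has the H1-C7 bond, which the left-hand side lacks. The B1-H1 bond is gone, and C7-N9, double on the left-hand side, is a single bond on the right-hand side. One group differs between the two reactions: the remaining substituent on N9. In the methoxymethyl member it is a methylene carbon bearing an oxygen that carries a methyl group; in the ethyl member it is a methylene carbon bearing a methyl group. This group sits on N9 on both sides of each reaction, and N9 is an atom whose bond to C7 changes.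

Neither the kind of energy nor the medium changes: each number is an electronic reaction energy in the gas phase; either member's reaction energy is a difference between the reactant and the product, each at its lowest located minimum: right-hand side less left-hand side; reaction energies are ranked with their signs, the more negative being the lower, and not ranked at 1.0 kcal/mol or less apart; reactants and products keep the structures optimised at B3LYP-D3(BJ)/def2-SVP, at whichever level their energy is computed.

At B3LYP-D3(BJ)/def2-SVP the methoxymethyl member shows a reaction energy of -31.7 kcal/mol, the ethyl member one of -29.6 kcal/mol: a difference of 2.1 kcal/mol, and the methoxymethyl member lies lower.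

For the reaction energy at ωB97M-V/def2-TZVP the calculation returns -32.1 kcal/mol for the methoxymethyl member and -29.7 kcal/mol for the ethyl member, so that the methoxymethyl member lies 2.4 kcal/mol lower.

The ethyl member's reaction energy less the methoxymethyl member's equals the energy of an exchange on paper, in which the ethyl member's reaction runs forwards and the methoxymethyl member's backwards.

The step from B3LYP-D3(BJ)/def2-SVP to ωB97M-V/def2-TZVP changes the reaction energy of the methoxymethyl member by -0.4 kcal/mol and that of the ethyl member by -0.1 kcal/mol; the difference reads +2.1 kcal/mol at B3LYP-D3(BJ)/def2-SVP and +2.4 kcal/mol at ωB97M-V/def2-TZVP and so changes by 0.3 kcal/mol.

From 80 reactions of this class 115 pairs were formed and counted: by size, reaction energies shift by 0.3 kcal/mol in the median and differences change by 0.3 kcal/mol; eight in ten differences change by no more than 0.6 kcal/mol; of 79 pairs with a lower member at B3LYP-D3(BJ)/def2-SVP, that member is still the lower at ωB97M-V/def2-TZVP in 74, the other one in none, and the call is too close in 5; this pair was itself counted.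

For a pair of the class that was not counted, estimate the difference at ωB97M-V/def2-TZVP by the one at B3LYP-D3(BJ)/def2-SVP; eight times out of ten the two lie within 0.6 kcal/mol; of the 79 ranked pairs the ranking survives in 74; in this class one reaction energy alone shifts no more than a difference changes: 0.3 kcal/mol against 0.3 kcal/mol in the median; what is measured is the change of level, not the error of either level.

The rule, applied to this pair, misses by 0.3 kcal/mol, within the 0.6 kcal/mol allowed; and the methoxymethyl member keeps the lower reaction energy from B3LYP-D3(BJ)/def2-SVP to ωB97M-V/def2-TZVP.

How often such an estimate holds was counted on some computed cases of the class; for further cases it may hold less often.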